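The 4-cyanophenyl member: `N#Cc1cc[c:7]([C:5](=O)[N:3]=[N+:6]=[N-:4])cc1>>N#Cc1cc[c:7]([N:3]=[C:5]=O)cc1.[N:6]#[N:4]`.

The 2-pyridyl member: `O=[C:5]([N:3]=[N+:6]=[N-:4])[c:7]1ccccn1>>[N:4]#[N:6].O=[C:5]=[N:3][c:7]1ccccn1`.

The two reactions shown share their class: either one, taken from left to right as drawn, is a Curtius rearrangement.

One swap separates the two drawings: the ring group on C5 is 4-cyanophenyl in the 4-cyanophenyl member and 2-pyridyl in the 2-pyridyl member. Left-hand side of each: one molecule, with the ring joined through C7 to the carbonyl carbon C5, and the azide chain N3, N6, N4 bound to C5 through N3. Right-hand side of each: two molecules, an isocyanate with the ring on N3, and a free nitrogen molecule made of N6 and N4. Bonds, for both reactions at once: C7-N3 forms, C7-C5 breaks, N3-N6 breaks. C5-N3 rises to a double bond, and N6-N4 rises to a triple bond. Now the position of the changed group: it holds C7, so it stands on C5 on the left and on N3 on the right, and its attachment atom is itself an atom whose bonds change. In the 2-pyridyl member the ring nitrogen is bonded directly to C7, which puts it next to that atom. In the 4-cyanophenyl member the cyano group stands on the ring carbon para to C7, further off.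

The structures of reactants and products were optimised once, at B3LYP-D3(BJ)/def2-SVP, and their harmonic frequencies come from that level too; only the kind of energy changes; level and medium stay B3LYP-D3(BJ)/def2-SVP and the gas phase; which member has the lower, that is the more negative, reaction energy is said only for differences above 1.0 kcal/mol; right-hand side less left-hand side, taken between the separate, relaxed molecules of the two sides: that is either member's reaction energy; free energy is meant at 298.15 K, with each molecule as an ideal gas at 1 atm; two product molecules have more free motion than the one reactant had, and only the free energy counts that gain of entropy.

In electronic energy the 4-cyanophenyl member shows a reaction energy of -45.1 kcal/mol, the 2-pyridyl member one of -50.2 kcal/mol; the two differ by 5.1 kcal/mol, with the 2-pyridyl member the lower.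

The 4-cyanophenyl member's reaction energy in free energy amounts to -58.0 kcal/mol, the 2-pyridyl member's to -62.7 kcal/mol; the difference comes to 4.7 kcal/mol, and the lower value belongs to the 2-pyridyl member.

The difference, the 2-pyridyl member's reaction energy less the 4-cyanophenyl member's, is itself a reaction energy: that of a formal exchange, the 2-pyridyl member's reaction run forwards and the 4-cyanophenyl member's run backwards.

The step from electronic energy to free energy changes the reaction energy of the 4-cyanophenyl member by -12.9 kcal/mol and that of the 2-pyridyl member by -12.5 kcal/mol; that takes the difference from -5.1 kcal/mol to -4.7 kcal/mol: a change of 0.4 kcal/mol.

Within the class (297 counted pairs from 203 reactions), signs aside, the median is 12.7 kcal/mol for a reaction energy's shift and 0.4 kcal/mol for a difference's change, and 0.8 kcal/mol bounds the change in eight pairs out of ten; for the 148 pairs that can be ranked in electronic energy, the ranking in free energy is the same in 126, reversed in none and too close to call in 22; that count includes this pair.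

Given a further pair from this class, the difference in electronic energy is kept as the estimate in free energy, with 0.8 kcal/mol either way covering eight cases out of ten; the ranking is kept in 126 of 148 ranked pairs; single reaction energies are shifted at least twice as much, 12.7 kcal/mol against 0.4 kcal/mol in the median; whether the harmonic treatment is right in itself, these counts do not say.

The rule, applied to this pair, misses by 0.4 kcal/mol, within the 0.8 kcal/mol allowed; in electronic energy as in free energy, the lower reaction energy belongs to the 2-pyridyl member.

How often such an estimate holds was counted on some computed cases of the class; for further cases it may hold less often.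

The electronic reaction energies are better taken from ωB97M-V/def2-TZVP, which on the same geometries gives -54.0 kcal/mol for the 4-cyanophenyl member and -59.9 kcal/mol for the 2-pyridyl member.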